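Which groups sit on and next to the reacting atoms of `C[C:10](=[O:1])[C:5](c1ccncc1)=[C:2]=[O:3].C[C:6]#[C:4]C>>C[c:10]1[o:1][c:6](C)[c:4](C)[c:2](=[O:3])[c:5]1-c1ccncc1`?

As drawn, from left to right, this step is a [4+2] cycloaddition of an alpha-oxoketene with an alkyne to a 4H-pyran-4-one.

In the alpha-oxoketene `C[C:10](=[O:1])[C:5](=[C:2]=[O:3])c1ccncc1` the reacting atoms are O1 and C2. O1 is the oxygen of an acetyl group: it is double bonded to C10, and C10 carries a methyl group. C2 is the central carbon of the ketene unit, with O3 on one side and C5 on the other. C5 links C10 to C2, and it also bears a pyridine ring, joined through the ring carbon opposite the ring nitrogen.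

What does the other molecule bring? The alkyne `C[C:6]#[C:4]C` has a triple bond between C6 and C4, and each of these carbons bears one methyl group.

Which bonds are new? Two bonds form, O1-C6 and C2-C4, and they close a six-membered ring of O1, C6, C4, C2, C5 and C10 in the product `C[c:6]1[o:1][c:10](C)[c:5](-c2ccncc2)[c:2](=[O:3])[c:4]1C`. In that ring C2 stands opposite O1 and bears O3 as a carbonyl oxygen.

What becomes of the bonds already present? O1-C10 drops to a single bond. C10-C5 rises to a double bond. C5-C2 drops to a single bond. C6-C4, the triple bond of the alkyne, is a double bond in the product as drawn.

Every structure stays as optimised in the gas phase; a solvent model changes the energy alone; each barrier stands above the separated molecules; all barriers rest on electronic energies from B3LYP-D3(BJ)/def2-SVP.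

From the gas phase to a conductor-like polarizable continuum model of acetonitrile this step's barrier goes from 15.1 kcal/mol to 16.7 kcal/mol, and the shift is +1.6 kcal/mol.

Taking the 277 counted steps of the class together, eight of ten shifts lie from +1.4 kcal/mol to +3.3 kcal/mol, around a median of +2.6 kcal/mol; this step, itself counted, lies within that span.

Should a further step of the class come up, add 2.6 kcal/mol to the value in the gas phase, and the result estimates that step's barrier in the conductor-like model of acetonitrile, in most cases within 1.2 kcal/mol, the span's greatest distance from the median; the margin takes up the spread of the shift: how near a continuum model comes to a real solvent is another matter.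

Carried out on this step, the rule gives 15.1 kcal/mol plus 2.6 kcal/mol, that is 17.7 kcal/mol, and the calculation in the conductor-like model of acetonitrile has 16.7 kcal/mol; the two lie 1.0 kcal/mol apart, inside the margin; the barrier in the gas phase, left as it is, lies 1.6 kcal/mol from the value computed in the conductor-like model of acetonitrile.

How often such an estimate holds was counted on some computed cases of the class; for further cases it may hold less often.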